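`C[C:9]#[N+:6][O-:8].O=C1C=CC(=O)[CH:2]=[C:5]1F`

Two bonds have to be made in this cycloaddition, C9-C2 and O8-C5, and no bond of the reactants breaks outright. Three bonds change in order. As drawn, C9-N6 goes from a triple to a double bond, and C2-C5 drops to a single bond. The third, N6-O8, is drawn as a single bond on both sides. The whole change is written out for the fluoro member in `C[C:9]#[N+:6][O-:8].O=C1C=CC(=O)[CH:2]=[C:5]1F>>C[C:9]1=[N:6][O:8][C@:5]2(F)C(=O)C=CC(=O)[C@H:2]12`. The nitrile oxide `C[C:9]#[N+:6][O-:8]` has C9 at its carbon end, N6 in the middle and O8 at its oxygen end, and C9 carries a methyl group. As drawn, it has a formal positive charge on N6 and a formal negative charge on O8, and the drawn product has no formal charges. Its partner, `O=C1C=CC(=O)[C:5](F)=[CH:2]1`, is a six-membered ring with two carbonyl groups opposite each other. The ring also holds two carbon-carbon double bonds. One of them is C2-C5, the bond that reacts. The other bears hydrogen atoms alone and stays in place in the product.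

The nitrile oxide adds across C2-C5 with its two ends: C9 goes to C2, and O8 goes to C5. At the transition state the reacting atoms C9, N6, O8, C5 and C2 form a ring of five atoms, and this holds for all four members. The product `C[C:9]1=[N:6][O:8][C@:5]2(F)C(=O)C=CC(=O)[C@H:2]12` contains a five-membered ring fused to a six-membered ring. C2 and C5 are the atoms shared by the two rings. Besides C2, C5 there bears O8, the varied group and a carbonyl carbon. Besides C5, C2 bears C9, a hydrogen atom and the other carbonyl carbon of the ring.

The nitrile oxide is the same throughout the series, and the labels of the reacting atoms are the same in all four members. What varies is the group on C5. Next to the fluoro member stand the bromo member with `O=C1C=CC(=O)[C:5](Br)=[CH:2]1`, the chloro member with `O=C1C=CC(=O)[C:5](Cl)=[CH:2]1` and the acetyl member with `CC(=O)[C:5]1=[CH:2]C(=O)C=CC1=O`. The variation therefore sits directly on a reacting atom, the one that takes up O8, and the group stays on that atom in the product. C2, which takes up C9, carries a hydrogen atom in every member. All four share one orientation: oxygen goes to the carbon with the varied group, and carbon goes to the carbon with hydrogen. The members fall into two groups as drawn. The fluoro, bromo and chloro members each place a single halogen atom on C5, with nothing beyond it. In the acetyl member, C5 is bound to a carbon atom that carries a carbonyl oxygen and a methyl group, and this gives the partner a third carbonyl group beside the two of the ring.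

Three questions are open. How high is the climb to the transition state in each member? Does the reaction energy change from member to member along with that climb? And how far has each of the two new bonds come at the transition state?

A common footing comes in here: energies are given in electronic energy at ωB97M-V/def2-TZVP//B3LYP-D3(BJ)/def2-SVP in the gas phase, unless something else is named, and a barrier is counted from the separated molecules. The computed barriers run, in rising order of the barrier in electronic energy above the separated molecules at ωB97M-V/def2-TZVP//B3LYP-D3(BJ)/def2-SVP in the gas phase: the acetyl member, 3.3 kcal/mol; the fluoro member, 8.3 kcal/mol, and the bromo member, 8.4 kcal/mol, and the chloro member, 8.5 kcal/mol, about the same. The series spans a range of 5.2 kcal/mol between the lowest and the highest value of the barrier in electronic energy above the separated molecules at ωB97M-V/def2-TZVP//B3LYP-D3(BJ)/def2-SVP in the gas phase in the series.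

Now the reaction energies. Each addition makes the same two bonds, and each product keeps the varied group on C5. The calculation arranges them, in rising order of the reaction energy in electronic energy between the separate, relaxed molecules of the two sides at ωB97M-V/def2-TZVP//B3LYP-D3(BJ)/def2-SVP in the gas phase: the fluoro member, -48.9 kcal/mol; the acetyl member, -45.4 kcal/mol; the chloro member, -43.7 kcal/mol, and the bromo member, -43.6 kcal/mol, about the same.

What lengths do the new bonds have at the saddle point? At the carbon end of the nitrile oxide, in rising order of the length of C9-C2 at the transition state: the acetyl member, 2.08 Å, and the bromo member, 2.08 Å, and the chloro member, 2.09 Å, about the same; the fluoro member, 2.14 Å. At the oxygen end, in rising order of the length of O8-C5 at the transition state: the fluoro member, 2.25 Å; the acetyl member, 2.31 Å, and the chloro member, 2.31 Å, and the bromo member, 2.32 Å, about the same.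

A further measure places each new bond on a scale between the separate reactants and the product, in terms of bond order; the bond orders are of Wiberg's kind, in the IAO basis, at B3LYP-D3(BJ)/def2-SVP. Where on the path does the saddle point lie? The transition state is early in all four members. And how far has each of the two new bonds come in the individual members? With the fluoro group on C5, C9-C2 stands at 33% of its change in bond order at the transition state of the fluoro member, and O8-C5 stands at 22% of its change in bond order. With the bromo group on C5, C9-C2 stands at 37% of its change in bond order at the transition state of the bromo member, and O8-C5 stands at 21% of its change in bond order. At the transition state of the bromo member, O8-C5 is less advanced than C9-C2. With the chloro group on C5, C9-C2 stands at 36% of its change in bond order at the transition state of the chloro member, and O8-C5 stands at 21% of its change in bond order. At the transition state of the chloro member, O8-C5 is less advanced than C9-C2. With the acetyl group on C5, C9-C2 stands at 37% of its change in bond order at the transition state of the acetyl member, and O8-C5 stands at 21% of its change in bond order. C9-C2 is further along than O8-C5 at the transition state of the acetyl member.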